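Let us start with what the forecaster had in front of it: two structures, the list of bonds that change, the level, the medium and the question, and not one number from any calculation. It could see no energy, no length and no bond order. So we draw what it drew. Partner A is `C=N[CH2:9][OH:3]`, which bears C9, O3, H3 and H9, and partner B is `[H]/[N:8]=[N:6]/C`, which bears N6 and N8. C9 carries O3, H9 and the imine nitrogen, and O3 carries H3. N6 carries the methyl group and is double-bonded to N8, which carries a hydrogen of its own. Two bonds form, N6-H9 and N8-H3, and two break, H9-C9 and H3-O3. C9-O3 rises to a double bond and N6-N8 drops to a single bond. The reacting atoms C9, O3, H3, N8, N6 and H9 make a ring of six atoms at the transition state.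

Now we follow the forecaster around that ring. The forecaster reasoned that H3 would travel to the lone pair of N8 as something close to a proton. It expected the bond to O3 to loosen readily and the new bond to N8 to be well formed at the saddle. The forecaster expected H9 to move onto N6 as a hydride-like unit and to lag behind H3. For the height of the climb, the forecaster thought the imine nitrogen would assist the departure of H9 and lower the barrier. It thought the methyl on N6 would raise the barrier slightly. The forecaster reasoned that a clearly exothermic reaction would pull the saddle toward the reactant side. It reasoned that the stretching of the carbon-hydrogen bond would keep the saddle from being very early. The forecaster concluded that the saddle would be central. It also guessed a figure for the barrier and a length for each of N8-H3 and H9-C9.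

With that on the board, we turn to the calculation. The level is M06-2X/def2-TZVP//B3LYP-D3(BJ)/def2-SVP in the gas phase and the energies are given in electronic energy, unless something else is named; a barrier is counted from the complex of the two partners. Among the frontier orbitals, the gap from the HOMO of partner A to the LUMO of partner B at B3LYP-D3(BJ)/def2-SVP, 6.2 eV, is larger than the gap from the HOMO of partner B to the LUMO of partner A at B3LYP-D3(BJ)/def2-SVP, 5.6 eV. For the bending of the two molecules into their shapes at the saddle point, the electronic distortion energy of partner A at B3LYP-D3(BJ)/def2-SVP in the gas phase, 49.3 kcal/mol, is larger than that of partner B, 5.6 kcal/mol. Against that cost stands an electronic interaction energy of -35.5 kcal/mol between the two distorted partners at the transition state at B3LYP-D3(BJ)/def2-SVP in the gas phase. One height we can write down now is a 19.5 kcal/mol barrier in electronic energy above the separated molecules at B3LYP-D3(BJ)/def2-SVP in the gas phase. Next to it we write a 37.5 kcal/mol barrier in electronic energy above the complex of the two partners at M06-2X/def2-TZVP//B3LYP-D3(BJ)/def2-SVP in the gas phase. The blind forecast of 27.0 kcal/mol for the barrier in electronic energy above the complex of the two partners at M06-2X/def2-TZVP//B3LYP-D3(BJ)/def2-SVP in the gas phase came out 10.5 kcal/mol too low. For the overall balance of the step we have a -1.1 kcal/mol reaction energy in electronic energy between the minima at the two ends of the path at M06-2X/def2-TZVP//B3LYP-D3(BJ)/def2-SVP in the gas phase.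

Let us walk around the ring, one hydrogen at a time. At the oxygen end we begin with an H3-O3 distance of 0.98 Å at the reactant end of the path and come to an H3-O3 distance of 1.25 Å at the transition state. On the nitrogen side of the same hydrogen, the end point is an N8-H3 distance of 1.03 Å at the product end of the path, and the stop on the way is an N8-H3 distance of 1.22 Å at the transition state. The forecast of 1.28 Å for N8-H3 came out 0.06 Å too long, which counts as a hit. Now the other hydrogen. The carbon end opens with an H9-C9 distance of 1.11 Å at the reactant end of the path and comes to an H9-C9 distance of 1.30 Å at the transition state. The forecast of 1.32 Å for H9-C9 came out 0.02 Å too long, which counts as a hit. Where this hydrogen arrives, the saddle point has an N6-H9 distance of 1.39 Å, and the path closes with an N6-H9 distance of 1.03 Å at the product end of the path.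

Lengths are one measure, and we want a second. Charges are IAO charges and bond orders are Wiberg bond orders in the IAO basis, at B3LYP-D3(BJ)/def2-SVP. For the two bonds being made, the bond order of N6-H9 at the transition state, 0.39, is smaller than that of N8-H3, 0.51. On the side of partner A, the bond order of H3-O3 at the transition state, 0.39, is smaller than that of H9-C9, 0.52. The heavy atoms of the ring carry a C9-O3 bond order of 1.27 at the transition state and an N6-N8 bond order of 1.43. Charge moves on these atoms as well. At the oxygen we read -0.55 e on O3 at the reactant end of the path and then -0.47 e on O3 at the transition state. At the nitrogen that receives H3 we read -0.26 e on N8 at the reactant end of the path and then -0.33 e on N8 at the transition state.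

How far has each bond come? On the route of H3, H3-O3 stands at 50% of its change in bond order, and N8-H3 stands at 51% of its change in bond order. At the transition state, N8-H3 and H3-O3 are about equally far along. On the route of H9, H9-C9 stands at 44% of its change in bond order at the transition state, and N6-H9 stands at 43% of its change in bond order. H9-C9 and N6-H9 are about equally far along at the transition state. Looking at the whole ring, the four forming and breaking bonds have made 47% of their change in bond order on average at the transition state, with a synchronicity of 0.95 at the transition state. The path has a single stage. The blind forecast that the transition state would be central holds: the saddle point is central.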